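Start with what is drawn, and trust nothing else yet. The starting structure `CCC[C@@:7]1(CC)[CH2:3][C:9](=O)[O:4]1` holds a four-membered ring. C7 carries an ethyl and a propyl group besides its two ring bonds. C3 is a plain methylene with no substituent. O4 is the ring oxygen, and C9 bears the carbonyl oxygen outside the ring. C7 is bonded to C3 and O4, and C9 is bonded to the same two atoms.

What can such a ring lose? Each path breaks two ring bonds that share no atom, and there are two such pairs. One path is the loss of carbon dioxide, `CCC[C@@:7]1(CC)[CH2:3][C:9](=O)[O:4]1>>CCC[C:7](CC)=[CH2:3].O=[C:9]=[O:4]`. Here C3-C9 and C7-O4 break. C3-C7 and O4-C9 each rise to a double bond. The products are `C=C(CC)CCC` and `O=C=O`. The other path is the loss of a ketene, `CCC[C@:7]1(CC)[CH2:3][C:9](=O)[O:4]1>>CCC[C:7](CC)=[O:4].O=[C:9]=[CH2:3]`. Here C3-C7 and O4-C9 break. C3-C9 and C7-O4 each rise to a double bond. The products are `CCCC(=O)CC` and `C=C=O`. The starting structures drawn for the two paths are mirror images, but either enantiomer can take either path.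

What might one expect from these structures alone? The forecaster reasoned that barriers in these ring openings would track product stability. The forecaster judged that carbon dioxide with an alkene would be more stable than a ketene with a ketone. The forecaster argued that the two alkyl groups on C7 would support the positive charge developing there as C7-O4 stretched. It thought that charge at the bare methylene C3 would be poorly supported in the ketene path. The forecaster assumed that a carbon-carbon bond would be harder to break than the ring carbon-oxygen bond. The forecaster expected that the loss of carbon dioxide would have the lower barrier, and it guessed a figure for the gap between the two barriers.

For the barriers, what follows is electronic energy at ωB97M-V/def2-TZVP on geometries from B3LYP-D3(BJ)/def2-SVP in the gas phase wherever nothing else is named, with each barrier counted from the reactant at its lowest located minimum. As to the ordering of the two paths, the blind forecast that the loss of carbon dioxide path would have the lower barrier holds: the barrier in electronic energy above the reactant at its lowest located minimum at ωB97M-V/def2-TZVP//B3LYP-D3(BJ)/def2-SVP in the gas phase on the loss of carbon dioxide path, 37.4 kcal/mol, is lower than that on the loss of a ketene path, 55.7 kcal/mol. The blind forecast of 17.0 kcal/mol for the gap by which the loss of carbon dioxide path would lie below the other, both barriers taken in electronic energy above the reactant at its lowest located minimum at ωB97M-V/def2-TZVP//B3LYP-D3(BJ)/def2-SVP in the gas phase, came out 1.3 kcal/mol too small, which counts as a hit.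

A barrier height still leaves open what happens at its top. What do the bonds do there? For that question, the bond orders are of Wiberg's kind, in the IAO basis, at B3LYP-D3(BJ)/def2-SVP. On the carbon dioxide side, the optimised saddle point shows lengths of 1.76 Å for C3-C9 and 2.22 Å for C7-O4 at the transition state of the loss of carbon dioxide path. How far has each of these bonds travelled? C3-C9 has covered 37% of the way to its product bond order, and C7-O4 has covered 82% of the way to its product bond order. Set side by side, C7-O4 is further along than C3-C9 at the transition state of the loss of carbon dioxide path.

The same two questions go to the ketene side. The calculation finds lengths of 2.36 Å for C3-C7 and 1.67 Å for O4-C9 at the transition state of the loss of a ketene path. As for the distance travelled, C3-C7 has covered 69% of the way to its product bond order, and O4-C9 has covered 49% of the way to its product bond order. Where does each saddle point stand along its own path? The transition state is central in both paths.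

What can be said of the two paths side by side? The loss of carbon dioxide path is favoured over the loss of a ketene path, of the paths computed. In the calculation, the barrier in electronic energy above the reactant at its lowest located minimum at ωB97M-V/def2-TZVP//B3LYP-D3(BJ)/def2-SVP in the gas phase of the loss of carbon dioxide path lies 18.3 kcal/mol below that of the loss of a ketene path.

Two checks remain for a sceptic. What do the separated products come to? The reaction energy in electronic energy between the separate, relaxed molecules of the two sides at ωB97M-V/def2-TZVP//B3LYP-D3(BJ)/def2-SVP in the gas phase on the loss of a ketene path, 28.5 kcal/mol, is higher than that on the loss of carbon dioxide path, -4.3 kcal/mol. And what do the barriers come to at the level of the geometries themselves? The barrier in electronic energy above the reactant at its lowest located minimum at B3LYP-D3(BJ)/def2-SVP in the gas phase on the loss of a ketene path, 51.0 kcal/mol, is higher than that on the loss of carbon dioxide path, 32.6 kcal/mol.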